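Look at the drawing, and at what sits on the reacting atoms: `CC(C)O[C@@H:7]1[CH2:2][C:6](=O)[CH2:5]1>>CC(C)O[CH:7]=[CH2:5].O=[C:6]=[CH2:2]`. The step drawn here, read from left to right, is a [2+2] cycloreversion of a cyclobutanone to a ketene and an alkene. What do you see in the reactant? A four-membered ring of C7, C2, C6 and C5. C7 carries the isopropoxy group through its oxygen, plus one hydrogen. C6 is the carbonyl carbon. C2 and C5 are methylene carbons, each bonded to both C6 and C7. Which bonds go? C2-C7 breaks and C5-C6 breaks, on opposite sides of the ring. What is new, then? C7-C5 rises to a double bond, giving the alkene `[CH2:5]=[CH:7]OC(C)C`, in which C7 bears the isopropoxy group and C5 is a methylene end. C2-C6 rises to a double bond, giving the ketene `[CH2:2]=[C:6]=O`, in which C6 bears two double bonds, to oxygen and to C2. Counted from the reactant at its lowest located minimum: electronic energies, gas phase, geometries from B3LYP-D3(BJ)/def2-SVP throughout. Between B3LYP-D3(BJ)/def2-SVP and B3LYP-D3(BJ)/def2-TZVP this step's barrier moves by -3.5 kcal/mol: from 37.8 kcal/mol to 34.3 kcal/mol. The class's own record, 44 steps computed alike: a median move of -3.5 kcal/mol, eight of ten from -4.3 kcal/mol to -3.1 kcal/mol: this step lies inside that span. For a next step computed alike expect the barrier at B3LYP-D3(BJ)/def2-TZVP within 0.8 kcal/mol of its barrier at B3LYP-D3(BJ)/def2-SVP plus the class's median: eight of ten or more of the counted steps lay inside. If nothing is added, this step's barrier at B3LYP-D3(BJ)/def2-SVP is 3.5 kcal/mol off the one at B3LYP-D3(BJ)/def2-TZVP; adding the median gives 34.3 kcal/mol and leaves 0.0 kcal/mol: within the allowance. This step is one of the 44 steps counted.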